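On seeing the structures, the forecaster thought of a shift of the carboxyl group from one carbon to another. The reactant is `N[C:1](N)=[N:2][C:6](=O)[C:4](=O)O` and the product is `N[C:1](N)([N:2]=[C:6]=O)[C:4](=O)O`. Read off the drawings: C4-C6 breaks and C4-C1 forms. C1 and C6 are both bonded to N2 on either side of the step, and no bond to hydrogen changes. The reacting atoms C1, N2, C6 and C4 form a ring of four atoms at the saddle point.

Now the reasoning behind the guesses, kept brief. The forecaster pictured C4 as a bridge between C1 and C6 at the saddle point. It reasoned that these two carbons should already sit close with only one nitrogen between them, so that both changing bonds could be stretched to a like degree in the same picture. It expected the forming bond to be slightly the shorter of the two. For the barrier, the forecaster argued that the reactant should be stabilised by conjugation of the two amino groups with the imine and by the acyl group on the nitrogen, and that this stabilisation would be given up once C1 carries four substituents. The forecaster held that the isocyanate would pay back only part of that cost. It also thought that the carboxyl carbon would migrate as a poorly stabilised fragment, which should keep the barrier high. On the position of the transition state, the forecaster guessed central.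

Geometry at the saddle point comes before anything else. The calculation gives lengths of 2.37 Å for C4-C1 and 2.62 Å for C4-C6 at the transition state. A note to myself on definitions: by bond order is meant the Wiberg bond order in the IAO basis, by charge the IAO charge, at B3LYP-D3(BJ)/def2-SVP on the data set's geometries. With that fixed, the calculation puts a C4-C1 bond order of 0.24 at the transition state next to a C4-C6 bond order of 0.12. On how far each has come: C4-C1 has made 27% of its change in bond order, and C4-C6 has made 88% of its change in bond order. As an average, the two forming and breaking bonds have made 57% of their change in bond order on average. The calculation also gives a synchronicity of 0.47 at the transition state. The two bonds to N2 show a C6-N2 bond order of 1.71 at the transition state and a C1-N2 bond order of 1.01. For the charges on the three carbons, the calculation gives 0.11 e on C4, 0.52 e on C6 and 0.43 e on C1.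

Next the energies, and the convention for them: unless something else is named, an energy here is an electronic energy at B3LYP-D3/TZVP in the gas phase, and a barrier is counted from the reactant as the data set optimised it on its own. The energies are the RGD1 data set's own, at B3LYP-D3/TZVP; the set assigned the saddle point to this reaction with a trained classifier and reports no path followed from it at a DFT level; bond orders and charges are ours, at B3LYP-D3(BJ)/def2-SVP on the data set's geometries. For the forward direction the calculation gives a 62.0 kcal/mol barrier in electronic energy at B3LYP-D3/TZVP in the gas phase (above the reactant as the data set optimised it on its own). Between the two sides it gives a reaction energy of 13.5 kcal/mol in electronic energy at B3LYP-D3/TZVP in the gas phase (between the molecules of the two sides, each as the data set optimised it on its own). For the way back it gives a reverse barrier of 48.5 kcal/mol in electronic energy at B3LYP-D3/TZVP in the gas phase (above the product as the data set optimised it on its own).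

Then the verdicts, item by item. On the height: the blind forecast of 48.0 kcal/mol for the barrier in electronic energy at B3LYP-D3/TZVP in the gas phase (above the reactant as the data set optimised it on its own) came out 14.0 kcal/mol too low. On one of the two distances: the blind forecast of 1.95 Å for C4-C1 at the transition state came out 0.42 Å too short. On the other distance: the forecast of 2.00 Å for C4-C6 came out 0.62 Å too short. On where the saddle point sits between the two sides: the blind forecast that the transition state would be central holds: this is a central transition state.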